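Bonds to make and break, read from the drawing: `c1ccc([C:3](/[CH:11]=[CH:10]\[CH:6]=[CH2:5])=[CH:8]/[CH:7]=[CH2:1])cc1>>c1ccc([C:3]2=[CH:11]/[CH:10]=[CH:6]\[CH2:5][CH2:1]/[CH:7]=[CH:8]\2)cc1`. C5-C1 forms, joining the two methylene ends of the chain, and no bond breaks. Each of C5-C6, C10-C11, C3-C8 and C7-C1 drops to a single bond, and each of C6-C10, C11-C3 and C8-C7 rises to a double bond. The drawn product has an eight-membered ring carrying one phenyl group.

As drawn, from left to right, this step is an 8 pi electrocyclic ring closure of an octatetraene. The barrier is counted from the lowest conformer of the tetraene; the reactant end of the computed path is a coiled form of the chain that lies above that conformer, so a height counted from that end is smaller and is not the barrier of the reaction.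

A synthetic chemist wants one height for this step, so two plain questions come up. Which kind of energy is being quoted, and from which starting point is it counted? Here the level is ωB97M-V/def2-TZVP//B3LYP-D3(BJ)/def2-SVP in the gas phase, energies are told in electronic energy and a barrier is measured from the reactant at its lowest located minimum, save where something else is named. On that footing, the calculation arrives at a barrier that comes to 16.8 kcal/mol above the reactant at its lowest located minimum, in electronic energy at ωB97M-V/def2-TZVP//B3LYP-D3(BJ)/def2-SVP in the gas phase.

Now walk through the kinds of energy, one at a time. The next entry for the same saddle point is a barrier that comes to 17.5 kcal/mol above the reactant at its lowest located minimum, in electronic energy with zero-point energy at ωB97M-V/def2-TZVP//B3LYP-D3(BJ)/def2-SVP in the gas phase. Seen as a shift, going from electronic energy to electronic energy with zero-point energy at B3LYP-D3(BJ)/def2-SVP in the gas phase moves the barrier, counted from the reactant at its lowest located minimum, by 0.7 kcal/mol: the two values count as about the same. Then comes a barrier that comes to 16.5 kcal/mol above the reactant at its lowest located minimum, in enthalpy at ωB97M-V/def2-TZVP//B3LYP-D3(BJ)/def2-SVP in the gas phase. As a shift from the bare value, going from electronic energy to enthalpy at B3LYP-D3(BJ)/def2-SVP in the gas phase moves the barrier, counted from the reactant at its lowest located minimum, by 0.3 kcal/mol: the two values count as about the same. The figure most bench chemists reach for is a barrier that comes to 19.3 kcal/mol above the reactant at its lowest located minimum, in free energy (harmonic, 1 atm) at ωB97M-V/def2-TZVP//B3LYP-D3(BJ)/def2-SVP in the gas phase. Put as a shift, going from electronic energy to free energy (harmonic, 1 atm) at B3LYP-D3(BJ)/def2-SVP in the gas phase raises the barrier, counted from the reactant at its lowest located minimum, by 2.5 kcal/mol.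

The treatment of low modes after Grimme gives each vibration an entropy between that of a harmonic oscillator and that of a free rotor, the softer the vibration the closer to the rotor, while zero-point energy and enthalpy stay harmonic. With that treatment the calculation has a barrier that comes to 18.7 kcal/mol above the reactant at its lowest located minimum, in free energy (low modes after Grimme, 1 atm) at ωB97M-V/def2-TZVP//B3LYP-D3(BJ)/def2-SVP in the gas phase. The standard state is the remaining choice. Here the entry is a barrier that comes to 19.3 kcal/mol above the reactant at its lowest located minimum, in free energy (harmonic, 1 M) at ωB97M-V/def2-TZVP//B3LYP-D3(BJ)/def2-SVP in the gas phase. Its partner with the Grimme treatment is a barrier that comes to 18.7 kcal/mol above the reactant at its lowest located minimum, in free energy (low modes after Grimme, 1 M) at ωB97M-V/def2-TZVP//B3LYP-D3(BJ)/def2-SVP in the gas phase.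

What about the starting point? Every figure so far begins at the reactant at its lowest located minimum. The minimum at the reactant end of the path is a starting point of its own, and counting from there yields a barrier that comes to 8.2 kcal/mol above the minimum at the reactant end of the path, in electronic energy at ωB97M-V/def2-TZVP//B3LYP-D3(BJ)/def2-SVP in the gas phase.

Where does the step lead? It ends with a -24.9 kcal/mol reaction energy between the minima at the two ends of the path, in electronic energy at ωB97M-V/def2-TZVP//B3LYP-D3(BJ)/def2-SVP in the gas phase. The geometry method shows a -23.2 kcal/mol reaction energy between the minima at the two ends of the path, in electronic energy at B3LYP-D3(BJ)/def2-SVP in the gas phase.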